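`Cl[C:7]([CH:4]=[CH2:5])=[CH2:6].CC[C:3](C)=[S:1]`

Six atoms make up the ring in which the bonds change, S1, C3, C5, C4, C7 and C6, and the drawn reaction shows them: `Cl[C:7]([CH:4]=[CH2:5])=[CH2:6].CC[C:3](C)=[S:1]>>CC[C@@:3]1(C)[CH2:5][CH:4]=[C:7](Cl)[CH2:6][S:1]1`. As drawn, from left to right, this step is a hetero-Diels-Alder reaction of a diene with a thiocarbonyl compound. Partner A is `[CH2:5]=[CH:4][C:7](=[CH2:6])Cl`, which bears C4, C5, C6 and C7, and partner B is `CC[C:3](C)=[S:1]`, which bears S1 and C3.

In partner A, C7 carries the chlorine and sits between C4 and the methylene end C6; C5 is the other methylene end. In partner B, C3 carries a methyl and an ethyl group and is double-bonded to S1. Reading across to the product, two bonds form, C5-C3 and C6-S1. C3-S1 drops to a single bond, C5-C4 and C7-C6 each drop to a single bond, and C4-C7 rises to a double bond, which leaves the chlorine on a carbon of the new ring double bond. The drawing leaves open the things I care about. How long are the new bonds at the saddle point? Does the end bonding to sulfur or the end bonding to carbon get further? How much does the climb cost, and which partner pays for it?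

The optimised transition state, endo with ethyl as the reference group, has a single imaginary frequency of 381i cm-1. It shows lengths of 2.28 Å for C5-C3 and 2.52 Å for C6-S1 at the transition state. The finished ring has C5-C3 measuring 1.55 Å at the product end of the path and C6-S1 measuring 1.85 Å.

To judge progress, the bond orders are of Wiberg's kind, in the IAO basis, at B3LYP-D3(BJ)/def2-SVP. How far has each new bond come? The bond order of C5-C3 at the transition state, 0.33, and that of C6-S1, 0.33, are about the same. C6-S1 and C5-C3 are about equally far along at the transition state, and the two forming bonds have made 34% of their change in bond order on average at the transition state. The double bond to sulfur is caught with a bond order of 1.48 for C3-S1. This is an early transition state, and the path has a single stage.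

Now to the cost. Unless something else is named, barriers are counted from the separated molecules and given in electronic energy, in the gas phase, at ωB97M-V/def2-TZVP//B3LYP-D3(BJ)/def2-SVP. For the climb, the calculation has a barrier of 14.5 kcal/mol at ωB97M-V/def2-TZVP//B3LYP-D3(BJ)/def2-SVP in the gas phase, in electronic energy, above the separated molecules. What does it take to bend each partner into shape? The electronic distortion energy of partner A at B3LYP-D3(BJ)/def2-SVP in the gas phase, 15.0 kcal/mol, is larger than that of partner B, 7.9 kcal/mol. Set against that stands an electronic interaction energy of -14.9 kcal/mol between the two distorted partners at the transition state at B3LYP-D3(BJ)/def2-SVP in the gas phase. Which partner gives electrons? The gap from the HOMO of partner A to the LUMO of partner B at B3LYP-D3(BJ)/def2-SVP, 4.9 eV, is larger than the gap from the HOMO of partner B to the LUMO of partner A at B3LYP-D3(BJ)/def2-SVP, 4.5 eV. Where does the step end? It closes with a reaction energy of -41.2 kcal/mol at ωB97M-V/def2-TZVP//B3LYP-D3(BJ)/def2-SVP in the gas phase, in electronic energy, between the separate, relaxed molecules of the two sides.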